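Both partners carry their substituents on or right beside the reacting atoms. In the ketene `O=[C:1]=[C:3](Cl)Cl`, C3 bears two chlorine atoms and is joined by a double bond to C1, and C1 holds a terminal oxygen by another double bond and carries nothing else. In the aldehyde `COC([CH:8]=[O:6])OC`, C8 carries one hydrogen and is joined by a double bond to O6, and its remaining neighbour is an acetal carbon with two methoxy groups and one hydrogen. The chlorine atoms stand directly on a reacting carbon, whereas the acetal carbon stands between C8 and the methoxy groups. No drawn structure bears a formal charge. The reaction as drawn is `O=[C:1]=[C:3](Cl)Cl.COC(OC)[CH:8]=[O:6]>>COC(OC)[C@@H:8]1[C:3](Cl)(Cl)[C:1](=O)[O:6]1`. Reading the labels across the arrow, C3 ends up bonded to C8 and C1 ends up bonded to O6, so the new bonds C3-C8 and C1-O6 link the partners at both ends. C3-C1 drops to a single bond, and C8-O6 drops to a single bond. Each partner thus gives up one bond of a double bond, two new bonds form, and no atom leaves: the product holds every atom of both partners. The product `COC(OC)[C@H:8]1[O:6][C:1](=O)[C:3]1(Cl)Cl` is a four-membered lactone. Its ring runs from C1 through C3 and C8 to O6 and back to C1. C1 keeps its terminal oxygen as a carbonyl group and now also bears O6, so that carbon is the ester carbon of the lactone. C3 keeps both chlorine atoms and has four single bonds. C8 keeps its hydrogen and the acetal carbon, and with O6 and C3 as its other neighbours it has four different substituents, which makes it the stereocentre that the product drawing specifies. The acetal carbon and its two methoxy groups pass through the reaction unchanged. Energies are electronic, at B3LYP-D3(BJ)/def2-SVP; the barrier is counted from the complex of the two partners; each number in a solvent rests on single points at the gas-phase geometries and is set against the gas phase; 0.5 kcal/mol or less counts as about the same. The step has a barrier of 19.1 kcal/mol in the gas phase. In the conductor-like model acetonitrile lowers the barrier by 2.3 kcal/mol and toluene lowers it by 1.2 kcal/mol. In SMD acetonitrile lowers the barrier by 3.2 kcal/mol and toluene lowers it by 1.4 kcal/mol. The two continuum models part most for acetonitrile: SMD gives a barrier 0.9 kcal/mol lower than the conductor-like model. By charge is meant the IAO charge. The labelled atoms are C1 and C3 of the ketene and C8 and O6 of the aldehyde as drawn, where C3-C8 and C1-O6 form and C3-C1 and C8-O6 drop to single bonds. The labelled atoms bear 0.18 e less charge, whatever its sign, at the transition state than at the reactant end of the path. Of every 100 of the 7,221 steps computed alike whose labelled atoms bear over 0.10 e less charge, signs aside, at the transition state, acetonitrile in the conductor-like model lowers the barrier in 31, leaves it about the same in 37 and raises it in 32: this step is one of the 31 with the lower barrier; in SMD acetonitrile lowers this step's barrier.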